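What the forecaster could not see was any number of the calculation; what it could see was the drawing, along with the bonds that change, the level and the medium. The step as drawn is `CC[N+:2](=[CH2:8])[O-:4].C1COC(C[C:1]#[CH:6])O1>>CC[N:2]1[CH2:8][CH:6]=[C:1](CC2OCCO2)[O:4]1`. The step drawn here, read from left to right, is a 1,3-dipolar cycloaddition of a nitrone to an alkyne. Partner A is `[CH2:8]=[N+:2]([O-:4])CC`, which bears N2, O4 and C8, and partner B is `[CH:6]#[C:1]CC1OCCO1`, which bears C1 and C6.

In partner A, N2 carries an ethyl group and O4, and it is double-bonded to C8, a methylene end with two hydrogens. In partner B, C6 is the terminal alkyne carbon with its one hydrogen, and C1 carries a methylene group that leads on to a five-membered ring with two oxygen atoms. Two bonds form in the drawing: C8-C6 and O4-C1 close a new ring of five atoms, made up of N2, O4, C1, C6 and C8. C8-N2 drops to a single bond, and C6-C1 goes from a triple to a double bond.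

From these structures the forecaster judged the substituents to be weak electronic actors. It reasoned that the ethyl group and two hydrogens of partner A left a small and fairly reactive dipole. The forecaster thought the saturated side chain on C1 no conjugating activator for the alkyne. It therefore expected a barrier somewhat above that of strongly activated partners. The forecaster expected a roughly synchronous closure with a slight imbalance. The forecaster pictured C8-C6 as the shorter contact, at the unsubstituted terminal carbon. It expected the side chain on C1 to add some resistance, so that O4-C1 would stay somewhat longer. The forecaster reasoned that both distances would stay far from their final lengths in a strongly exothermic ring closure, and it concluded that the transition state would sit early along the path.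

Now the calculation. The transition state that joins the two ends of the path carries a single imaginary frequency of 435i cm-1. Along the path the bonds change in one stage. A word on the energies: here the level is B3LYP-D3(BJ)/def2-TZVP//B3LYP-D3(BJ)/def2-SVP in the gas phase, energies are told in electronic energy and a barrier is measured from the complex of the two partners, save where something else is named.

The opening matter is the height of the climb. The calculation gives a 19.1 kcal/mol barrier above the complex of the two partners, in electronic energy at B3LYP-D3(BJ)/def2-TZVP//B3LYP-D3(BJ)/def2-SVP in the gas phase. The blind forecast of 18.0 kcal/mol for the barrier in electronic energy above the complex of the two partners at B3LYP-D3(BJ)/def2-TZVP//B3LYP-D3(BJ)/def2-SVP in the gas phase was 1.1 kcal/mol too low, which counts as a hit. The step as a whole comes with a reaction energy that comes to -35.7 kcal/mol between the minima at the two ends of the path, in electronic energy at B3LYP-D3(BJ)/def2-TZVP//B3LYP-D3(BJ)/def2-SVP in the gas phase.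

Turning to the geometry, the optimised structure has C8-C6 measuring 2.15 Å at the transition state. The forecast of 2.18 Å for C8-C6 was 0.03 Å too long, which counts as a hit. The carbon-oxygen contact comes next, with O4-C1 measuring 2.19 Å. The forecast of 2.32 Å for O4-C1 was 0.13 Å too long, which counts as a hit. At the other end of the path stand C8-C6 measuring 1.51 Å at the product end of the path and O4-C1 measuring 1.37 Å.

What of the frontier orbitals of the two partners? Partner A has the HOMO of partner A at -6.1 eV at B3LYP-D3(BJ)/def2-SVP and the LUMO of partner A at -0.7 eV at B3LYP-D3(BJ)/def2-SVP. Partner B has the HOMO of partner B at -7.0 eV at B3LYP-D3(BJ)/def2-SVP and the LUMO of partner B at 1.1 eV at B3LYP-D3(BJ)/def2-SVP. The gap from the HOMO of partner B to the LUMO of partner A at B3LYP-D3(BJ)/def2-SVP, 6.3 eV, is smaller than the gap from the HOMO of partner A to the LUMO of partner B at B3LYP-D3(BJ)/def2-SVP, 7.2 eV.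

The electron count comes next, and here bond orders are Wiberg bond orders in the IAO basis and charges are IAO charges, at B3LYP-D3(BJ)/def2-SVP. How much charge has passed between the partners? The transition state carries a net charge of 0.02 e on partner A at the transition state and a net charge of -0.02 e on partner B at the transition state. Atom by atom, the reactant end of the path has a charge of -0.25 e on C8 at the reactant end of the path, and the transition state has a charge of -0.18 e on C8 at the transition state. At the oxygen terminus the same two points give a charge of -0.53 e on O4 at the reactant end of the path and a charge of -0.46 e on O4 at the transition state.

The bonds themselves remain. The new contacts show C8-C6 with a bond order of 0.37 and O4-C1 with a bond order of 0.28. The bonds already present in the partners stand at C8-N2 with a bond order of 1.39, C6-C1 with a bond order of 2.50 and N2-O4 with a bond order of 1.23. In the motion across the saddle point, of the stretching of the two forming bonds in the imaginary mode, C8-C6 makes up 65%.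

How far have the new bonds come? C8-C6 has covered 36% of the way to its product bond order at the transition state, and O4-C1 has covered 27% of the way to its product bond order. The two forming bonds have made 31% of their change in bond order on average. The blind forecast that the transition state would be early holds: this is an early transition state.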